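On the left of `CO[c:5]1o[cH:3][cH:4][cH:9]1.N#Cc1cccc([CH:1]=[O:8])c1>>CO[C@:5]12O[C@H:3]([CH:4]=[CH:9]1)[O:8][C@@H:1]2c1cccc(C#N)c1`, a methoxy group sits on C5 of the furan ring, next to the ring oxygen, and C3, the other carbon beside that oxygen, carries a hydrogen. In the second molecule the aldehyde carbon C1 carries the aryl ring, with a cyano group meta to it, and O8 is the carbonyl oxygen.

As drawn, from left to right, this step is a hetero-Diels-Alder reaction of a diene with a heterodienophile.

Two bonds form, C5-C1 and C3-O8. C9-C4 rises to a double bond, while C5-C9, C4-C3 and C1-O8 each drop to a single bond. In the drawn product C3 carries two oxygens, and C5 carries the methoxy oxygen and the ring oxygen. The transition state is endo, with the reacting atoms in a ring of six atoms.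

How high should the climb to that point be? The forecaster reasoned that the furan had to give up the stabilisation of its ring. The forecaster argued that the carbonyl pi bond had to be sacrificed without acid activation. Both costs should appear in the barrier. Two new bonds should be paid for largely by the lost ring stabilisation, and the forecaster expected a net gain.

For the energies that follow, the level is ωB97M-V/def2-TZVP//B3LYP-D3(BJ)/def2-SVP in the gas phase, the energies are given in electronic energy and a barrier is counted from the separated molecules, unless something else is named. The calculation finds a 23.1 kcal/mol barrier in electronic energy above the separated molecules at ωB97M-V/def2-TZVP//B3LYP-D3(BJ)/def2-SVP in the gas phase for this saddle point. As for the climb, the blind forecast of 27.0 kcal/mol for the barrier in electronic energy above the separated molecules at ωB97M-V/def2-TZVP//B3LYP-D3(BJ)/def2-SVP in the gas phase came out 3.9 kcal/mol too high.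

The quoted barrier also depends on where the count begins. A second zero is available for the same saddle point, and it gives a 27.4 kcal/mol barrier in electronic energy above the complex of the two partners at ωB97M-V/def2-TZVP//B3LYP-D3(BJ)/def2-SVP in the gas phase. Counted from the complex of the two partners the barrier in electronic energy at B3LYP-D3(BJ)/def2-SVP in the gas phase is 6.4 kcal/mol higher than counted from the separated molecules. One caution: in a basis of this size each partner borrows the other's basis functions once the two are close, which lowers the complex and the transition state by a few kcal/mol against the separated molecules (basis-set superposition).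

The geometries can stay fixed while the method of the energy changes. The barrier in electronic energy above the separated molecules in the gas phase, always with the saddle point and the minima on both sides as optimised at B3LYP-D3(BJ)/def2-SVP, comes to 21.4 kcal/mol at B3LYP-D3(BJ)/def2-SVP, 20.5 kcal/mol at M06-2X/6-31G(d), 20.4 kcal/mol at PBE0-D3(BJ)/def2-TZVP and 23.1 kcal/mol at ωB97M-V/def2-TZVP. Two of these values can be set beside the value from the optimisation itself. With B3LYP-D3(BJ)/def2-SVP as the reference, M06-2X/6-31G(d)//B3LYP-D3(BJ)/def2-SVP moves the barrier, counted from the separated molecules, by no more than 0.9 kcal/mol, in electronic energy in the gas phase: the two values count as about the same. Likewise, with B3LYP-D3(BJ)/def2-SVP as the reference, PBE0-D3(BJ)/def2-TZVP//B3LYP-D3(BJ)/def2-SVP moves the barrier, counted from the separated molecules, by no more than 1.0 kcal/mol, in electronic energy in the gas phase: the two values count as about the same.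

The step ends with a 4.7 kcal/mol reaction energy in electronic energy between the minima at the two ends of the path at ωB97M-V/def2-TZVP//B3LYP-D3(BJ)/def2-SVP in the gas phase. A second value is an 11.8 kcal/mol reaction energy in electronic energy between the minima at the two ends of the path at B3LYP-D3(BJ)/def2-SVP in the gas phase. The balance stands at a -1.5 kcal/mol reaction energy in electronic energy between the separate, relaxed molecules of the two sides at ωB97M-V/def2-TZVP//B3LYP-D3(BJ)/def2-SVP in the gas phase. The blind forecast of -6.0 kcal/mol for the reaction energy in electronic energy between the separate, relaxed molecules of the two sides at ωB97M-V/def2-TZVP//B3LYP-D3(BJ)/def2-SVP in the gas phase came out 4.5 kcal/mol too low.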